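What barrier does this step have in two kinds of calculation, does it go with the steps of its kind, and what do I allow for on a next one?

Begin with the groups that sit on the reacting atoms in the reaction as drawn, `N[O:3][CH3:8].C[C:9](C)=[CH:2]N>>C[C:9](C)([O:3]N)[CH:2](N)[CH3:8]`. Sorted by what happens to the bonds, this step stands with steps that start from two molecules, from a public data set, recomputed alike, in which likewise a carbon-carbon bond forms, a carbon-oxygen bond forms, a carbon-oxygen bond breaks and a carbon-carbon double bond becomes a single bond. Membership goes by the changing bonds and by which of them share an atom, not by what else the molecules bear; the largest member has 10 non-hydrogen atoms.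

The left-hand molecule is methoxyamine. Its oxygen, O3, has two neighbours: the methyl carbon C8 on one side and the nitrogen of an amino group on the other. The right-hand molecule is an amine built on a carbon-carbon double bond, the one between C9 and C2. C9 carries two methyl groups and no hydrogen. C2 carries one hydrogen and an amino group, so the nitrogen stands directly on a carbon of the double bond. Methoxyamine is cut at C8-O3, and its two fragments add across that double bond. C8-O3 breaks, C8-C2 and O3-C9 form, and C9-C2 drops to a single bond. At the saddle point the reacting atoms C8, O3, C9 and C2 form a ring of four atoms. In the product C2 is a saturated carbon with the new methyl group C8 beside its amino group, and C9 is a saturated carbon with the new oxygen substituent O3 beside its two methyl groups.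

Counted from the separated molecules: electronic energies, gas phase, geometries from B3LYP-D3(BJ)/def2-SVP throughout. Between M06-2X/def2-TZVP and ωB97M-V/def2-TZVP this step's barrier moves by -3.0 kcal/mol: from 81.7 kcal/mol to 78.7 kcal/mol. The class's own record, 179 steps computed alike: a median move of -2.8 kcal/mol, eight of ten from -4.1 kcal/mol to -1.7 kcal/mol: this step lies inside that span. The barrier at ωB97M-V/def2-TZVP of a next step computed alike is estimated by its barrier at M06-2X/def2-TZVP with the class's median added, give or take 1.3 kcal/mol: eight of ten or more of the counted steps lay inside. Two distances for this step: 3.0 kcal/mol between its barriers at M06-2X/def2-TZVP and at ωB97M-V/def2-TZVP as they stand, 0.2 kcal/mol once the median is added (78.9 kcal/mol): the latter is within the allowance. This step belongs to the 179 steps counted.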